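I read the drawing first: `COC(=O)[C:8]1=[C:3](c2cccc([N+](=O)[O-])c2)[CH2:6][C:5](=[O:4])[CH2:1]1>>COC(=O)[C:8]([C:3](c1cccc([N+](=O)[O-])c1)=[CH2:6])=[CH2:1].[C-:5]#[O+:4]`. The ester group sits on C8. The nitrophenyl group sits on C3. C8 and C3 share the ring double bond. C1 and C6 are methylene carbons. Each is bonded to the carbonyl carbon C5, which carries O4. The ring has five atoms. As drawn, from left to right, this step is a cheletropic loss of carbon monoxide from a cyclic ketone to a diene. C6-C5 breaks. C1-C5 breaks. C6-C3 rises to a double bond. C8-C1 rises to a double bond. C3-C8 drops to a single bond.

Now the forecaster's line, before any number. The forecaster reasoned that two strong sigma bonds would have to stretch a long way before the growing carbon monoxide paid back the investment. The forecaster reasoned that the ester group and the nitrophenyl group would conjugate in similar measure on both sides. It expected them to put the barrier only slightly below that of an unsubstituted ring. Then the reaction energy. The forecaster judged that trading two sigma bonds and one pi bond for two pi bonds and the extra bond order of carbon monoxide would cost energy. The forecaster assumed that the nitrophenyl group and the ester group on adjacent inner carbons would twist the diene out of planarity. It expected some conjugation to be lost and the reaction to be moderately endothermic.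

I want the height of the saddle point now. What follows is electronic energy at ωB97M-V/def2-TZVP on geometries from B3LYP-D3(BJ)/def2-SVP in the gas phase wherever nothing else is named, with each barrier counted from the reactant at its lowest located minimum. The calculation gives a 56.1 kcal/mol barrier in electronic energy above the reactant at its lowest located minimum at ωB97M-V/def2-TZVP//B3LYP-D3(BJ)/def2-SVP in the gas phase. The blind forecast of 49.0 kcal/mol for the barrier in electronic energy above the reactant at its lowest located minimum at ωB97M-V/def2-TZVP//B3LYP-D3(BJ)/def2-SVP in the gas phase was 7.1 kcal/mol too low.

That is bare electronic energy. I bring in zero-point energy next. This step then has a 53.6 kcal/mol barrier in electronic energy with zero-point energy above the reactant at its lowest located minimum at ωB97M-V/def2-TZVP//B3LYP-D3(BJ)/def2-SVP in the gas phase. Enthalpy comes next, with a 54.1 kcal/mol barrier in enthalpy above the reactant at its lowest located minimum at ωB97M-V/def2-TZVP//B3LYP-D3(BJ)/def2-SVP in the gas phase.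

I move on to free energy. The free energy of activation is the difference in free energy between the saddle point and the reactant minimum. The harmonic treatment yields a 53.0 kcal/mol barrier in free energy (harmonic, 1 atm) above the reactant at its lowest located minimum at ωB97M-V/def2-TZVP//B3LYP-D3(BJ)/def2-SVP in the gas phase. With the low modes treated and the standard state switched, I write down a 53.4 kcal/mol barrier in free energy (low modes after Grimme, 1 M) above the reactant at its lowest located minimum at ωB97M-V/def2-TZVP//B3LYP-D3(BJ)/def2-SVP in the gas phase.

I keep the geometries and change the level. On the geometries optimised at B3LYP-D3(BJ)/def2-SVP, the saddle point's and those of the minima on both sides, the barrier in electronic energy above the reactant at its lowest located minimum in the gas phase comes to 55.3 kcal/mol at B3LYP-D3(BJ)/def2-SVP, 51.4 kcal/mol at B3LYP-D3(BJ)/def2-TZVP, 53.8 kcal/mol at M06-2X/6-311+G(d,p), 59.4 kcal/mol at ωB97X-D/def2-TZVP and 56.1 kcal/mol at ωB97M-V/def2-TZVP.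

Solvent models come last. For acetonitrile, going from the gas phase to a conductor-like polarizable continuum model of acetonitrile at B3LYP-D3(BJ)/def2-SVP, in electronic energy, raises the barrier, counted from the reactant at its lowest located minimum, by 2.1 kcal/mol. For toluene, going from the gas phase to a conductor-like polarizable continuum model of toluene at B3LYP-D3(BJ)/def2-SVP, in electronic energy, raises the barrier, counted from the reactant at its lowest located minimum, by 1.3 kcal/mol.

Where does the step lead? The path has a reaction energy in electronic energy between the minima at the two ends of the path at ωB97M-V/def2-TZVP//B3LYP-D3(BJ)/def2-SVP in the gas phase that comes to 23.7 kcal/mol. The separated molecules have a reaction energy in electronic energy between the separate, relaxed molecules of the two sides at ωB97M-V/def2-TZVP//B3LYP-D3(BJ)/def2-SVP in the gas phase that comes to 25.2 kcal/mol. The blind forecast of 15.0 kcal/mol for the reaction energy in electronic energy between the separate, relaxed molecules of the two sides at ωB97M-V/def2-TZVP//B3LYP-D3(BJ)/def2-SVP in the gas phase was 10.2 kcal/mol too low.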